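A discussion of this case begins with what the forecaster could see, and what it could not. Before it lay the drawn structures, the bonds that change, the level, the medium and the question asked. No number from the calculation lay before it.

The step as drawn is `C[C:2]1=[C:4](Br)[CH2:3]S[CH2:7]1>>C[c:2]1[c:4](Br)[cH:3]s[cH:7]1.[H][H]`. As drawn, from left to right, this step is a loss of dihydrogen from a five-membered ring (a 1,4-elimination across the ring).

The reactant `C[C:2]1=[C:4](Br)[CH2:3]S[CH2:7]1` is a five-membered ring of four carbons and one sulfur. C3 and C7 are the two saturated ring carbons, and each of them is bonded to the sulfur. C3 carries H3 and C7 carries H7, the two hydrogens that leave. The ring double bond joins C2 and C4, with C4 bonded to C3 and C2 bonded to C7. The methyl group stands on C2 and the bromine on C4. On the other side of the arrow stand `C[c:2]1[cH:7]s[cH:3][c:4]1Br` and `[H][H]`, and each of C3 and C7 keeps one hydrogen in the ring product. The drawing asks for H3-C3 and C7-H7 to break, and for H3-H7 to form.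

The forecaster reasoned that two carbon-hydrogen bonds would have to break at once during the formation of the hydrogen-hydrogen bond. The forecaster expected the stabilisation of the finished ring to arrive only late. The forecaster judged the height of the barrier from these two demands. The forecaster expected H3-C3 to be clearly stretched at the transition state. The forecaster expected H3-H7 to be still long there compared with free dihydrogen. The forecaster reasoned that breaking and forming should have advanced to like degrees at that point. The forecaster concluded that the transition state would be central.

Throughout what comes next, unless the sentence names something else, read every energy as electronic energy at ωB97M-V/def2-TZVP on geometries from B3LYP-D3(BJ)/def2-SVP in the gas phase and every barrier as measured from the reactant at its lowest located minimum. The calculation gives a 65.0 kcal/mol barrier in electronic energy above the reactant at its lowest located minimum at ωB97M-V/def2-TZVP//B3LYP-D3(BJ)/def2-SVP in the gas phase. The blind forecast of 45.0 kcal/mol for the barrier in electronic energy above the reactant at its lowest located minimum at ωB97M-V/def2-TZVP//B3LYP-D3(BJ)/def2-SVP in the gas phase was 20.0 kcal/mol too low. For the overall change, the same calculation assigns an 18.0 kcal/mol reaction energy in electronic energy between the separate, relaxed molecules of the two sides at ωB97M-V/def2-TZVP//B3LYP-D3(BJ)/def2-SVP in the gas phase.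

The geometry of the saddle point is the next question, and the carbon-hydrogen bonds that break set out from a common starting distance in the reactant, with H3-C3 measuring 1.10 Å at the reactant end of the path and C7-H7 measuring 1.10 Å. The optimised transition structure has H3-C3 measuring 1.54 Å at the transition state. The forecast of 1.48 Å for H3-C3 was 0.06 Å too short, which counts as a hit. On the other side of the sulfur, the same structure has C7-H7 measuring 1.55 Å. The bond between the two hydrogens ends with H3-H7 measuring 0.76 Å at the product end of the path in the departing molecule, and the saddle point has H3-H7 measuring 1.03 Å at the transition state. The forecast of 0.98 Å for H3-H7 was 0.05 Å too short, which counts as a hit.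

Bond orders and charges come next, and by bond order is meant the Wiberg bond order in the IAO basis, by charge the IAO charge, at B3LYP-D3(BJ)/def2-SVP. The bonds that the drawing names stand at a bond order of 0.45 for H3-H7 at the transition state, a bond order of 0.45 for H3-C3 and a bond order of 0.44 for C7-H7. Around the ring, the computed structure has a bond order of 1.26 for C3-C4, a bond order of 1.25 for C2-C7 and a bond order of 1.54 for C4-C2. On the first departing atom the calculation has H3 with a charge of 0.15 e at the reactant end of the path, then H3 with a charge of 0.01 e at the transition state. Its counterpart on the far carbon goes from H7 with a charge of 0.14 e at the reactant end of the path to H7 with a charge of 0.01 e at the transition state.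

How far have the bonds come at the saddle point? H3-C3 has covered 52% of the way to its product bond order, and C7-H7 has covered 53% of the way to its product bond order. At the transition state, C7-H7 and H3-C3 are about equally far along. For the bond between the hydrogens, H3-H7 has covered 45% of the way to its product bond order at the transition state. Along the path the bonds change in one stage, and along the path C7-H7 and H3-C3 change together. The forming bond enters this account as well: along the path C7-H7 and H3-H7 change together. The three forming and breaking bonds have made 50% of their change in bond order on average at the transition state. The blind forecast that the transition state would be central holds: the transition state is central.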